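`CC(C)(C)[N:5]=[N+:4]=[N-:3].C1[CH:2]=[CH:6]1>>CC(C)(C)[N:5]1[N:4]=[N:3][C@@H:6]2C[C@H:2]12`

`COC[N:5]=[N+:4]=[N-:3].C1[CH:2]=[CH:6]1>>COC[N:5]1[N:4]=[N:3][C@@H:6]2C[C@H:2]12`

One class holds both reactions shown: taken from left to right as drawn, either one is a 1,3-dipolar cycloaddition of an azide to an alkene.

Both the tert-butyl member and the methoxymethyl member start from the same alkene on the left-hand side: cyclopropene, a ring of three carbons with the double bond C2-C6 and one methylene carbon. Beside it stands an azide in each case, a chain of three nitrogens, N5, N4 and N3, with a formal plus charge on N4 and a formal minus charge on N3. Each right-hand side is one neutral molecule with two rings that share C2-C6: the three-membered ring of the alkene and a new five-membered ring running N5, N4, N3, C6, C2. Two bonds form in both members, N5-C2 and N3-C6. C2-C6 drops to a single bond, and so does N5-N4. The one group that is changed stands on N5: a tert-butyl group in the tert-butyl member, a methoxymethyl group in the methoxymethyl member. N5 is an atom whose bonds change, and the group sits directly on it on both sides, on the end of the azide at the left and on the ring nitrogen bonded to C2 at the right. In the tert-butyl member, N5 carries a carbon bearing three methyl groups. In the methoxymethyl member, N5 carries a methylene carbon, and that carbon is bonded to an oxygen with a methyl group.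

Reactants and products keep the structures optimised at B3LYP-D3(BJ)/def2-SVP, at whichever level their energy is computed; right-hand side less left-hand side, taken between the separate, relaxed molecules of the two sides: that is either member's reaction energy; reaction energies are ranked with their signs, the more negative being the lower, and not ranked at 1.0 kcal/mol or less apart; neither the kind of energy nor the medium changes: each number is an electronic reaction energy in the gas phase.

At B3LYP/def2-SVP, -45.8 kcal/mol is computed as the reaction energy of the tert-butyl member, -50.1 kcal/mol as that of the methoxymethyl member: a difference of 4.3 kcal/mol, and the methoxymethyl member lies lower.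

The tert-butyl member's reaction energy at B3LYP-D3(BJ)/def2-SVP amounts to -52.2 kcal/mol, the methoxymethyl member's to -55.8 kcal/mol: the methoxymethyl member is lower in reaction energy by 3.6 kcal/mol.

The difference, the methoxymethyl member's reaction energy less the tert-butyl member's, is what a formal exchange would cost or give: the methoxymethyl member's reaction forwards together with the tert-butyl member's backwards.

Between B3LYP/def2-SVP and B3LYP-D3(BJ)/def2-SVP the shifts in reaction energy are -6.4 kcal/mol for the tert-butyl member, -5.7 kcal/mol for the methoxymethyl member: the difference goes from -4.3 kcal/mol to -3.6 kcal/mol, a change of 0.7 kcal/mol.

For this class the count runs over 490 pairs, which draw on 505 reactions: a pair's difference changes by a median of 0.7 kcal/mol, against 7.2 kcal/mol for a reaction energy alone, both as sizes; in eight pairs out of ten the change is 1.2 kcal/mol or less; ranking is possible at B3LYP/def2-SVP for 353 pairs: at B3LYP-D3(BJ)/def2-SVP the ranking comes out the same in 310, opposite in none, too close to call in 43; this pair was itself counted.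

On a further pair from this class, the difference at B3LYP/def2-SVP serves as the estimate at B3LYP-D3(BJ)/def2-SVP, to within 1.2 kcal/mol eight times out of ten; the lower member stays the lower in 310 of 353 pairs that can be ranked; for a single reaction energy the median shift is 7.2 kcal/mol, two times the difference's 0.7 kcal/mol or more; what is measured is the change of level, not the error of either level.

Carried over unchanged, this pair's difference would be off by 0.7 kcal/mol, within the 1.2 kcal/mol allowed; and the methoxymethyl member keeps the lower reaction energy from B3LYP/def2-SVP to B3LYP-D3(BJ)/def2-SVP.

How often such an estimate holds was counted on some computed cases of the class; for further cases it may hold less often.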